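How high is the barrier of this hydrogen shift, and how far does that number depend on the kind of calculation? Let us read the groups off the drawing of the step: `C[C:1](=[O:5])/[CH:6]=[C:7](/C1CCCC1)[CH3:4]>>C/[C:1]([OH:5])=[CH:6]/[C:7](C1CCCC1)=[CH2:4]`. The step drawn here, read from left to right, is a [1,5] sigmatropic shift of hydrogen from a methyl group, cis to the carbonyl group, to the oxygen of an enone or enal, giving a dienol.

Start at the reacting atoms. The reactant is an enone. Its carbonyl carbon C1 carries O5 and a methyl group, and it is joined to the vinylic carbon C6, which bears one hydrogen. C6 is double-bonded to C7, and C7 carries a cyclopentyl ring and the methyl carbon C4. H4 is one of the three hydrogens on C4.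

In the step, the H4-C4 bond breaks and the H4-O5 bond forms. C1-O5 drops to a single bond, and C6-C1 rises to a double bond. C7-C6 drops to a single bond, and C4-C7 rises to a double bond. In the product, a dienol, O5 bears the former H4 as a hydroxyl group, and C4 is a methylene end on C7.

Counted from the reactant at its lowest located minimum: electronic energies, gas phase, geometries from B3LYP-D3(BJ)/def2-SVP throughout. This step's barrier reads 27.7 kcal/mol at B3LYP-D3(BJ)/def2-SVP and 29.0 kcal/mol at B3LYP-D3(BJ)/def2-TZVP, a move by +1.3 kcal/mol. The median move among 225 steps of its class computed alike is +1.1 kcal/mol; eight of ten are found in the span from +0.7 kcal/mol to +1.7 kcal/mol: this step lies inside that span. The class's median added to the barrier at B3LYP-D3(BJ)/def2-SVP estimates the barrier at B3LYP-D3(BJ)/def2-TZVP for a next step computed alike, 0.6 kcal/mol being the allowance: the sum lay that near in eight of ten or more of the steps counted. By themselves this step's two barriers differ by 1.3 kcal/mol; the median puts the sum at 28.8 kcal/mol, a distance of 0.2 kcal/mol: within the allowance. This step belongs to the 225 steps counted.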